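Note to self: one saddle point, many numbers that all go by the name of barrier. Start with what sits where in `CC(=O)[C:8]#[N+:9][O-:7].CC[C:5](C)=[S:4]>>CC[C@:5]1(C)[O:7][N:9]=[C:8](C(C)=O)[S:4]1`: an acetyl group on C8, which is drawn triple-bonded to the positive N9, with O7 on N9 as the negative end, and a methyl and an ethyl group on C5, which is double-bonded to S4. Across the arrow, C8-S4 forms and O7-C5 forms, and a ring of five atoms closes: C5, O7, N9, C8, S4. S4-C5 drops to a single bond. C8-N9 is drawn triple on the left and double on the right. C5 ends up bonded to O7 and S4, with its methyl and ethyl groups still on it.

The step drawn here, read from left to right, is a 1,3-dipolar cycloaddition of a nitrile oxide to a thiocarbonyl group.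

How high is the barrier of this step? In which kind of energy, and counted from where? How many different numbers does the one saddle point carry?

Convention for these notes: unless something else is named, an energy here is an electronic energy at ωB97M-V/def2-TZVP on geometries from B3LYP-D3(BJ)/def2-SVP in the gas phase, and a barrier is counted from the separated molecules. On that footing the calculation finds a barrier of 3.0 kcal/mol in electronic energy above the separated molecules at ωB97M-V/def2-TZVP//B3LYP-D3(BJ)/def2-SVP in the gas phase.

Now walk through the kinds of energy, one at a time. Zero-point energy comes in next, and the saddle point stands at a barrier of 3.6 kcal/mol in electronic energy with zero-point energy above the separated molecules at ωB97M-V/def2-TZVP//B3LYP-D3(BJ)/def2-SVP in the gas phase. Enthalpy is the next stop, with a barrier of 3.2 kcal/mol in enthalpy above the separated molecules at ωB97M-V/def2-TZVP//B3LYP-D3(BJ)/def2-SVP in the gas phase.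

The free energy of activation is the difference in Gibbs free energy between the saddle point and its starting minimum, the quantity that rate theory turns into a rate constant. The plain harmonic treatment gives a barrier of 16.1 kcal/mol in free energy (harmonic, 1 atm) above the separated molecules at ωB97M-V/def2-TZVP//B3LYP-D3(BJ)/def2-SVP in the gas phase. Next the low modes: their treatment after Grimme brings a barrier of 16.8 kcal/mol in free energy (low modes after Grimme, 1 atm) above the separated molecules at ωB97M-V/def2-TZVP//B3LYP-D3(BJ)/def2-SVP in the gas phase. The standard state is the last switch on the list. Changing it turns the harmonic number into a barrier of 14.2 kcal/mol in free energy (harmonic, 1 M) above the separated molecules at ωB97M-V/def2-TZVP//B3LYP-D3(BJ)/def2-SVP in the gas phase. With the low modes after Grimme as well, the step has a barrier of 14.9 kcal/mol in free energy (low modes after Grimme, 1 M) above the separated molecules at ωB97M-V/def2-TZVP//B3LYP-D3(BJ)/def2-SVP in the gas phase.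

All of that counts from the separated molecules. Two partners offer a second zero, the complex they form at the reactant end of the path. What does the saddle point look like from that minimum? The electronic energy there comes to a barrier of 9.4 kcal/mol in electronic energy above the complex of the two partners at ωB97M-V/def2-TZVP//B3LYP-D3(BJ)/def2-SVP in the gas phase. The matching free-energy entry is a barrier of 10.8 kcal/mol in free energy (low modes after Grimme, 1 M) above the complex of the two partners at ωB97M-V/def2-TZVP//B3LYP-D3(BJ)/def2-SVP in the gas phase.

How far apart do the two zeros lie? Counted from the complex of the two partners the barrier in electronic energy at B3LYP-D3(BJ)/def2-SVP in the gas phase is 8.5 kcal/mol higher than counted from the separated molecules. Keep basis-set superposition in mind: with a double-zeta basis, partners that sit close use each other's basis functions, so the complex and the saddle point both come out a few kcal/mol too low relative to the separated molecules.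

Where does the step lead, once the ring is closed? The step shows a -31.2 kcal/mol reaction energy in electronic energy between the minima at the two ends of the path at B3LYP-D3(BJ)/def2-SVP in the gas phase. It has a -40.2 kcal/mol reaction energy in electronic energy between the minima at the two ends of the path at ωB97M-V/def2-TZVP//B3LYP-D3(BJ)/def2-SVP in the gas phase.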